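`[CH:9]#[N+:6][CH2-:1].C[C:7]#[C:5]c1cccnc1`

The question is this: when the group on C5 is varied across eight members of the ring-forming addition `[CH:9]#[N+:6][CH2-:1].C[C:7]#[C:5]c1cccnc1>>C[C:7]1=[C:5](c2cccnc2)[CH:9]=[N:6][CH2:1]1`, drawn here for the 3-pyridyl member, which other quantities go along with the barrier?

Two bonds have to be made, C9-C5 and C1-C7, and no bond has to be broken. The partner that stays the same in every member is `[CH:9]#[N+:6][CH2-:1]`, a chain of three atoms, C9, N6 and C1, with a formal plus charge on N6 and a formal minus charge on C1. C9 bears one hydrogen and C1 bears two. The partner that varies is an alkyne, in the drawn case `C[C:7]#[C:5]c1cccnc1`. C7 carries a methyl group, and C5 carries the group that changes from member to member. Like N6-C9 in the chain, C5-C7 in this partner is a triple bond that becomes a double bond in the product. The two ends of the chain add across that bond, C9 joining C5 and C1 joining C7, so both alkyne carbons and all three chain atoms end up in one ring. The product `CC1=C(c2cccnc2)C=NC1` has a new five-membered ring that holds one nitrogen atom and four carbon atoms. This connection is drawn alike in all eight members.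

What differs sits directly on C5, one of the two alkyne carbons that take up a new bond, and two bonds away from C7. The atom bonded to C5 divides the groups into two sets. In five members that atom belongs to a six-membered ring. The 3-pyridyl group has a ring nitrogen separated from the attachment carbon by one ring carbon. The other four are benzene rings with a substituent at the ring position opposite the bond to C5: a methyl group in `C[C:7]#[C:5]c1ccc(C)cc1`, an acetyl group in `C[C:7]#[C:5]c1ccc(C(C)=O)cc1`, an ester group in `C[C:7]#[C:5]c1ccc(C(=O)OC)cc1` and a cyano group in `C[C:7]#[C:5]c1ccc(C#N)cc1`. In the other three members the atom on C5 is a saturated carbon. In the tert-butyl member, `CC#CC(C)(C)C`, it bears three methyl groups. In the 1,3-dioxolan-2-yl member, `CC#CC1OCCO1`, it bears one hydrogen and two oxygens of a ring. In the dimethoxymethyl member, `CC#CC(OC)OC`, it bears one hydrogen and two methoxy groups.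

How high are the barriers in these two sets? Barriers are counted from the complex of the two partners; unless something else is named they are given in electronic energy, in the gas phase, at ωB97M-V/def2-TZVP//B3LYP-D3(BJ)/def2-SVP. Among the ring groups, the calculation sets the drawn case beside the methyl-bearing ring: the barrier in electronic energy above the complex of the two partners at ωB97M-V/def2-TZVP//B3LYP-D3(BJ)/def2-SVP in the gas phase for the 3-pyridyl member, 16.0 kcal/mol, and that for the 4-methylphenyl member, 16.8 kcal/mol, are about the same. For the ester and the cyano group at the opposite ring position, the barrier in electronic energy above the complex of the two partners at ωB97M-V/def2-TZVP//B3LYP-D3(BJ)/def2-SVP in the gas phase for the 4-(methoxycarbonyl)phenyl member, 15.2 kcal/mol, and that for the 4-cyanophenyl member, 14.8 kcal/mol, are about the same. With the acetyl group at that position, the computed result is a barrier of 16.6 kcal/mol in electronic energy above the complex of the two partners at ωB97M-V/def2-TZVP//B3LYP-D3(BJ)/def2-SVP in the gas phase for the 4-acetylphenyl member. In the set with a saturated carbon on C5, the tert-butyl group comes with a barrier of 15.2 kcal/mol in electronic energy above the complex of the two partners at ωB97M-V/def2-TZVP//B3LYP-D3(BJ)/def2-SVP in the gas phase for the tert-butyl member. The two groups with two oxygens on that carbon remain, and for them the lowest barriers in electronic energy above the complex of the two partners at ωB97M-V/def2-TZVP//B3LYP-D3(BJ)/def2-SVP in the gas phase in the series are about the same: 12.5 kcal/mol for the 1,3-dioxolan-2-yl member and 12.9 kcal/mol for the dimethoxymethyl member. All of this spans a range of 4.3 kcal/mol between the lowest and the highest value of the barrier in electronic energy above the complex of the two partners at ωB97M-V/def2-TZVP//B3LYP-D3(BJ)/def2-SVP in the gas phase in the series.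

Three things are left to ask of the transition state: how evenly the new bonds change, how long C9-C5 is, and what charge C5 carries. Turning from energies to the structure of the saddle point, by bond order is meant the Wiberg bond order in the IAO basis, by charge the IAO charge, at B3LYP-D3(BJ)/def2-SVP. Where on the path does the saddle point stand? The transition state is early in all eight members. How far have the new bonds come? In the drawn case, the two forming bonds have made 20% of their change in bond order on average at the transition state of the 3-pyridyl member. For one of the groups with two oxygens, the two forming bonds have made 19% of their change in bond order on average at the transition state of the 1,3-dioxolan-2-yl member.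

How evenly do C9-C5 and C1-C7 change from member to member? In rising order of the synchronicity at the transition state: the 4-acetylphenyl member, 0.81, and the 4-cyanophenyl member, 0.81, and the 4-(methoxycarbonyl)phenyl member, 0.82, and the 3-pyridyl member, 0.85, and the 4-methylphenyl member, 0.86, about the same; the tert-butyl member, 0.93; the dimethoxymethyl member, 0.99, and the 1,3-dioxolan-2-yl member, 1.00, about the same. Take the carbon on C5 that carries two ring oxygens: at the transition state of the 1,3-dioxolan-2-yl member, C9-C5 and C1-C7 are about equally far along. With two methoxy groups on that carbon, C1-C7 and C9-C5 are about equally far along at the transition state of the dimethoxymethyl member. With three methyl groups on it, the calculation has this: at the transition state of the tert-butyl member, C1-C7 and C9-C5 are about equally far along.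

What is the length of C9-C5, the new bond at the carbon that bears the varied group? In rising order of the length of C9-C5 at the transition state: the 1,3-dioxolan-2-yl member, 2.38 Å, and the dimethoxymethyl member, 2.40 Å, about the same; the 3-pyridyl member, 2.50 Å, and the 4-methylphenyl member, 2.50 Å, and the tert-butyl member, 2.51 Å, and the 4-(methoxycarbonyl)phenyl member, 2.52 Å, and the 4-acetylphenyl member, 2.52 Å, and the 4-cyanophenyl member, 2.52 Å, about the same. Does that distance go along with the barrier?

Among the eight members, in every pair that differs in both, the lower barrier in electronic energy above the complex of the two partners at ωB97M-V/def2-TZVP//B3LYP-D3(BJ)/def2-SVP in the gas phase goes with the shorter C9-C5 distance at the transition state; in seven further pairs the barrier differs though that distance does not.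

Next comes the charge on C5, the atom that carries the varied group in all eight members. For the drawn case and the two rings with a methyl or an acetyl group, the calculation has C5 with a charge of -0.07 e at the transition state of the 3-pyridyl member, C5 with a charge of -0.07 e at the transition state of the 4-methylphenyl member and C5 with a charge of -0.07 e at the transition state of the 4-acetylphenyl member. The rings with the ester and the cyano group carry C5 with a charge of -0.07 e at the transition state of the 4-(methoxycarbonyl)phenyl member and C5 with a charge of -0.08 e at the transition state of the 4-cyanophenyl member. The set with a saturated carbon on C5 brings C5 with a charge of -0.07 e at the transition state of the tert-butyl member, C5 with a charge of -0.12 e at the transition state of the 1,3-dioxolan-2-yl member and C5 with a charge of -0.10 e at the transition state of the dimethoxymethyl member. Does the charge on C5 go along with the barrier?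

Among the eight members, in every pair that differs in both, the lower barrier in electronic energy above the complex of the two partners at ωB97M-V/def2-TZVP//B3LYP-D3(BJ)/def2-SVP in the gas phase goes with the more negative charge on C5 at the transition state; in eight further pairs the barrier differs though that charge does not.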